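Start at the reactant end of the path, where every bond is still as drawn: `C=C/[CH:7]=[N+:6](/C)[CH2-:3].C[C:9]#[C:5]c1ccoc1>>C=C[C@@H:7]1[N:6](C)[CH2:3][C:5](c2ccoc2)=[C:9]1C`. As drawn, from left to right, this step is a 1,3-dipolar cycloaddition of an azomethine ylide to an alkyne.

A chemist reads the left side atom by atom. In the ylide, C7 carries a vinyl group and is double-bonded to N6. N6 has a positive formal charge and a methyl group, and it is also joined to C3, a methylene end with a negative formal charge. In the alkyne, a triple bond joins C9 to C5; C9 carries a methyl group and C5 carries a furan ring, bonded through a ring carbon.

Now the right side. The atoms C7, N6, C3, C5 and C9 make up a ring of five atoms, and both formal charges are gone. Two bonds form, C7-C9 and C3-C5. C7-N6 drops to a single bond. C9-C5, a triple bond on the left, stands as a double bond in the ring, still with the methyl group on C9 and the furan ring on C5. The vinyl group stays on C7, and its double bond is drawn alike on both sides, as is the furan ring. C7 is a stereocentre in the drawn ring.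

For the energies, unless the sentence names something else, read every energy as electronic energy at B3LYP-D3(BJ)/def2-SVP in the gas phase and every barrier as measured from the complex of the two partners. For the bonds, by bond order is meant the Wiberg bond order in the IAO basis, by charge the IAO charge.

Look at the pairs that have to join, C7 with C9 and C3 with C5. 2% into the stretch of the path in which the bonds change, the electronic energy at B3LYP-D3(BJ)/def2-SVP in the gas phase stands at 5.1 kcal/mol above the complex of the two partners; C7-C9 is 2.88 Å long (bond order 0.05), C3-C5 is 2.76 Å long (0.07).

Where does the transition state lie on this stretch? The transition state lies at 31% of the stretch of the path in which the bonds change. How high is the climb to it? The path itself has a barrier of 8.6 kcal/mol in electronic energy above the complex of the two partners at B3LYP-D3(BJ)/def2-SVP in the gas phase. Right beside it stands a barrier of 9.2 kcal/mol in electronic energy above the complex of the two partners at ωB97M-V/def2-TZVP//B3LYP-D3(BJ)/def2-SVP in the gas phase. How far have the forming bonds come at the transition state? At the transition state the two forming bonds stand, on average, at 22% of their change in bond order; under 40% counts as early and over 60% as late, so it is early; the per cent of the stretch measures something else, the place on the way. As for the shape of the path, the path runs in one stage.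

Now look again at C7-C9 and C3-C5, the two new bonds. 98% into the stretch of the path in which the bonds change, the electronic energy at B3LYP-D3(BJ)/def2-SVP in the gas phase stands at 47.8 kcal/mol below the complex of the two partners; C7-C9 is 1.62 Å long (bond order 0.92), C3-C5 is 1.56 Å long (0.96). Note that at 98% of that stretch the path is not yet at its end: the energy there lies 19.8 kcal/mol above the minimum at the product end of the path. The step as a whole carries a reaction energy of -67.6 kcal/mol in electronic energy between the minima at the two ends of the path at B3LYP-D3(BJ)/def2-SVP in the gas phase.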